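Look at the ring with me before anything else. The reactant is `CC(C)(C)[c:4]1[n:5][cH:7][o:8][cH:3]1`, a five-membered ring in which C4 carries a tert-butyl group and is bonded to N5 on one side and to C3 on the other. C7 bears a hydrogen and is bonded to N5 and to O8. C3 also bears a hydrogen and is bonded to O8, which completes the ring. The product is `CC(C)(C)[C:4]1([CH:3]=[O:8])[N:5]=[CH:7]1`. There C4 is a member of a ring of three atoms with N5 and C7, and it carries both the tert-butyl group and a formyl group made of C3 and O8.

Which bonds does that demand? C4-C7 forms. C7-O8 breaks. The reacting atoms at the transition state make up a ring of four atoms.

What would you say from the structures alone? A forecaster who saw no number tried it. The forecaster reasoned that the starting ring gives up its delocalization and that the product ring would be costly. It reasoned that the tert-butyl group on C4 could not make up for this, so the barrier should be large. On the sequence, the forecaster argued that O8 would keep C7 in place, so the opening should come before the closure. The forecaster pictured an opened arrangement with negative charge on O8, and it thought that C4 would seize C7 only then. It expected a path with two phases through a single saddle point. The forecaster thought that a product of such high energy should give a late transition state.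

Now walk along the path. Two conventions come in here. On energies: unless something else is named, an energy here is an electronic energy at B3LYP-D3(BJ)/def2-SVP in the gas phase, and a barrier is counted from the minimum at the reactant end of the path. On bonding: bond orders are Wiberg bond orders in the IAO basis and charges are IAO charges.

Where do the two main bonds stand on the way up? Keep your eye on the distance from C7 to O8 and on the gap across the ring: at 24% of the stretch of the path in which the bonds change the electronic energy at B3LYP-D3(BJ)/def2-SVP in the gas phase is 45.8 kcal/mol above the minimum at the reactant end of the path, with C4-C7 at 2.18 Å (bond order 0.07), C7-O8 at 1.86 Å (0.70).

How high is the top? The calculation gives a barrier of 91.3 kcal/mol in electronic energy above the minimum at the reactant end of the path at B3LYP-D3(BJ)/def2-SVP in the gas phase. Beside it the calculation gives a barrier of 91.0 kcal/mol in electronic energy above the minimum at the reactant end of the path at ωB97M-V/def2-TZVP//B3LYP-D3(BJ)/def2-SVP in the gas phase. On the height: the blind forecast of 60.0 kcal/mol for the barrier in electronic energy above the minimum at the reactant end of the path at B3LYP-D3(BJ)/def2-SVP in the gas phase came out 31.3 kcal/mol too low.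

Where does that top lie on the path? The calculation says that the transition state comes at 64% of the stretch of the path in which the bonds change. On its position: the blind forecast that the transition state would be late does not hold: judged by how far the bond changes have come, the transition state is central.

Which of the two bonds has come further at that point? According to the calculation, C7-O8 is further along than C4-C7 at the transition state. You can pin each bond down by its midpoint. For the bond to oxygen, C7-O8 is half changed at 37% of the stretch of the path in which the bonds change. For the new carbon-carbon bond, C4-C7 is half changed at 69% of that stretch. On the sequence: the blind forecast that C7-O8 would change before C4-C7 along the path holds: along the path C4-C7 lags behind C7-O8.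

Does that gap split the path into separate phases? On the shape: the forecast that the path would run in two stages does not hold: along the path the bonds change in one stage.

Finally, go past the top toward the product end and look at the three-membered ring and at the distance to the departed oxygen: at 96% of the stretch of the path in which the bonds change the electronic energy at B3LYP-D3(BJ)/def2-SVP in the gas phase is 63.7 kcal/mol above the minimum at the reactant end of the path, with C4-C7 at 1.55 Å (bond order 0.88), C7-O8 at 2.35 Å (0.08).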